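In `[CH:5]#[N+:4][CH2-:9].C[C:3](C)=[CH:1]C=O>>C[C:3]1(C)[CH:5]=[N:4][CH2:9][C@@H:1]1C=O` two bonds have to be made, C5-C3 and C9-C1, and C3-C1 drops to a single bond. As drawn, from left to right, this step is a 1,3-dipolar cycloaddition of a nitrile ylide to an alkene. The ylide `[CH:5]#[N+:4][CH2-:9]` is a chain of three heavy atoms. C5 at one end bears one hydrogen and is joined by a triple bond to N4, the middle nitrogen, which carries the formal positive charge. C9 at the other end is a methylene carbon, singly bonded to N4, and it carries the formal negative charge. The two terminal carbons, C5 and C9, are the atoms of the ylide that take up new bonds, and N4 stands between them. The alkene `C[C:3](C)=[CH:1]C=O` brings the other two reacting atoms. C3 bears two methyl groups; C1 bears one hydrogen and a formyl group, whose carbon-oxygen double bond is drawn the same on both sides of the reaction. The pairing as drawn joins C5, the hydrogen-bearing end of the ylide, to C3, the carbon with the two methyl groups, and it joins C9, the methylene end, to C1, the carbon with the formyl group. The product `C[C:3]1(C)[CH:5]=[N:4][CH2:9][C@@H:1]1C=O` is a neutral molecule with a new five-membered ring of C3, C5, N4, C9 and C1. In that ring C5 keeps its hydrogen and is joined to N4 by a double bond, C3 is a quaternary carbon, and C1 is drawn as a stereocentre. On geometries from B3LYP-D3(BJ)/def2-SVP throughout: electronic energies in the gas phase, with barriers from the complex of the two partners. Counted from the separated molecules this step's barrier at B3LYP-D3(BJ)/def2-SVP is 0.6 kcal/mol: the two first bind to a complex 6.2 kcal/mol below them, and it is from that complex that the climb to the saddle point starts; so the barriers here count from it. One caution: in a basis of this size each partner borrows the other's basis functions once the two are close, which lowers the complex and the transition state by a few kcal/mol against the separated molecules (basis-set superposition). At B3LYP-D3(BJ)/def2-SVP this step's barrier is 6.8 kcal/mol, at ωB97M-V/def2-TZVP 8.1 kcal/mol: a move by +1.3 kcal/mol. Among the 193 steps of its class computed alike the median move is +1.3 kcal/mol; between +0.5 kcal/mol and +1.9 kcal/mol lie eight of ten: this step lies inside that span. For a next step of this class computed alike: add the class's median to the barrier at B3LYP-D3(BJ)/def2-SVP and allow for 0.8 kcal/mol: in eight of ten or more of these steps the sum lay that near the barrier at ωB97M-V/def2-TZVP. On this step itself 6.8 kcal/mol with the median added gives 8.1 kcal/mol, 0.0 kcal/mol from the 8.1 kcal/mol at ωB97M-V/def2-TZVP: within that allowance; taken as it is, the barrier at B3LYP-D3(BJ)/def2-SVP misses that at ωB97M-V/def2-TZVP by 1.3 kcal/mol; this step is itself among the 193 steps counted.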